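In `N#C[C:2]([CH:8]=[CH2:9])=[CH2:1].C1CC1[CH:7]=[S:4]>>N#C[C:2]1=[CH:8][CH2:9][S:4][C@@H:7](C2CC2)[CH2:1]1`, the bonds to be made are C1-C7 and C9-S4, and no pair of atoms loses its bond entirely. C7-S4 drops to a single bond. C1-C2 and C8-C9 each drop to a single bond as well, and C2-C8 rises to a double bond. The cyclopropyl group stands on C7 and the cyano group on C2, and the new ring of the product holds six atoms: C1, C2, C8, C9, S4 and C7. The step drawn here, read from left to right, is a hetero-Diels-Alder reaction of a diene with a thiocarbonyl compound.

The saddle point and the minima on both sides were optimised at B3LYP-D3(BJ)/def2-SVP, and every other level named below is a single point on those geometries. The transition state is exo, and there the reacting atoms form a ring of six atoms. What remains open can be put as questions. How high does this saddle point stand at each level? How far apart are the values? What does the dispersion term do to the barrier?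

Here the level is B3LYP-D3(BJ)/def2-SVP in the gas phase, energies are told in electronic energy and a barrier is measured from the separated molecules, save where something else is named. On that footing the calculation has a barrier that comes to 6.2 kcal/mol above the separated molecules, in electronic energy at B3LYP-D3(BJ)/def2-SVP in the gas phase. The first single point keeps the dispersion term and takes up another basis set, with a barrier that comes to 6.8 kcal/mol above the separated molecules, in electronic energy at B3LYP-D3(BJ)/6-31G(d)//B3LYP-D3(BJ)/def2-SVP in the gas phase. Next come the two single points with the dispersion term removed. One of them gives a barrier that comes to 15.3 kcal/mol above the separated molecules, in electronic energy at B3LYP/def2-SVP//B3LYP-D3(BJ)/def2-SVP in the gas phase. The other gives a barrier that comes to 15.9 kcal/mol above the separated molecules, in electronic energy at B3LYP/6-31G(d)//B3LYP-D3(BJ)/def2-SVP in the gas phase. The last pair of single points brings in a different functional. Here one result is a barrier that comes to 11.2 kcal/mol above the separated molecules, in electronic energy at ωB97X-D/def2-SVP//B3LYP-D3(BJ)/def2-SVP in the gas phase. Its partner is a barrier that comes to 12.9 kcal/mol above the separated molecules, in electronic energy at ωB97X-D/6-311+G(d,p)//B3LYP-D3(BJ)/def2-SVP in the gas phase.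

Now the two ends of the path, taken in the same order. The first pair of entries shows a -40.4 kcal/mol reaction energy between the separate, relaxed molecules of the two sides, in electronic energy at B3LYP-D3(BJ)/def2-SVP in the gas phase and a -39.3 kcal/mol reaction energy between the separate, relaxed molecules of the two sides, in electronic energy at B3LYP-D3(BJ)/6-31G(d)//B3LYP-D3(BJ)/def2-SVP in the gas phase. With the dispersion term removed, the pair shows a -32.5 kcal/mol reaction energy between the separate, relaxed molecules of the two sides, in electronic energy at B3LYP/def2-SVP//B3LYP-D3(BJ)/def2-SVP in the gas phase and a -31.5 kcal/mol reaction energy between the separate, relaxed molecules of the two sides, in electronic energy at B3LYP/6-31G(d)//B3LYP-D3(BJ)/def2-SVP in the gas phase. The different functional closes the series with a -46.2 kcal/mol reaction energy between the separate, relaxed molecules of the two sides, in electronic energy at ωB97X-D/def2-SVP//B3LYP-D3(BJ)/def2-SVP in the gas phase and a -41.9 kcal/mol reaction energy between the separate, relaxed molecules of the two sides, in electronic energy at ωB97X-D/6-311+G(d,p)//B3LYP-D3(BJ)/def2-SVP in the gas phase.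

Now the shifts of the barrier, again in the same order. The single point that keeps the dispersion term comes up at once: with B3LYP-D3(BJ)/def2-SVP as the reference, B3LYP-D3(BJ)/6-31G(d)//B3LYP-D3(BJ)/def2-SVP moves the barrier, counted from the separated molecules, by no more than 0.6 kcal/mol, in electronic energy in the gas phase: the two values count as about the same. The next shift belongs to a single point with the term removed: with B3LYP-D3(BJ)/def2-SVP as the reference, B3LYP/6-31G(d)//B3LYP-D3(BJ)/def2-SVP gives a barrier, counted from the separated molecules, that is 9.7 kcal/mol higher, in electronic energy in the gas phase. The different functional comes in two shifts. On the basis set of the optimisation, with B3LYP-D3(BJ)/def2-SVP as the reference, ωB97X-D/def2-SVP//B3LYP-D3(BJ)/def2-SVP gives a barrier, counted from the separated molecules, that is 5.0 kcal/mol higher, in electronic energy in the gas phase. On its remaining basis set, with B3LYP-D3(BJ)/def2-SVP as the reference, ωB97X-D/6-311+G(d,p)//B3LYP-D3(BJ)/def2-SVP gives a barrier, counted from the separated molecules, that is 6.7 kcal/mol higher, in electronic energy in the gas phase. That leaves the question of the dispersion term itself. At B3LYP-D3(BJ)/def2-SVP, in electronic energy, the D3(BJ) dispersion term lowers the barrier, counted from the separated molecules, by 9.1 kcal/mol.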